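Which bonds change between the labelled atoms in this step, and what margin belongs on the computed barrier of a further step of its class?

As drawn in `c1ccc([C:5](=[O:1])[N-:9][N+:7]#[C:2]c2ccccc2)cc1>>c1ccc(-[c:5]2[o:1][c:2](-c3ccccc3)[n:7][n:9]2)cc1`, one phenyl ring sits on C2 and a second phenyl ring sits on C5. The step drawn here, read from left to right, is a ring closure of an N-acyl nitrile imine to a 1,3,4-oxadiazole.

The reactant is an open chain. C5 is the carbonyl carbon of a benzoyl group, doubly bonded to O1 and singly bonded to N9, and N9 carries the negative formal charge. N9 is bonded to N7, which carries the positive formal charge, and N7 is joined to C2 by a triple bond. O1 has one neighbour in this structure, and C2 has two: N7 and its phenyl ring. The product carries no formal charge and is a five-membered ring of O1, C2, N7, N9 and C5. The new bond is C2-O1, which closes that ring and gives O1 two neighbours and C2 three. Written with localised bonds, the product shows three further changes. C5-O1 drops to a single bond. N9-C5 rises to a double bond. C2-N7 changes from a triple bond to a double bond.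

A barrier is counted from the reactant at its lowest located minimum; the geometries are those optimised in the gas phase, and a solvent model enters by single-point energies on them; one level serves throughout, B3LYP-D3(BJ)/def2-SVP, and the energies are electronic. In the gas phase this step's barrier is 6.5 kcal/mol; in a conductor-like polarizable continuum model of acetonitrile it is 8.1 kcal/mol: a change of +1.6 kcal/mol. With 134 steps of this class counted, the barrier shifts by a median of +1.5 kcal/mol, in eight of ten steps by +0.6 kcal/mol to +1.9 kcal/mol; this step, itself counted, lies within that span. Where a further step of this class comes in, the barrier in the conductor-like model of acetonitrile is estimated as the one in the gas phase plus 1.5 kcal/mol; that estimate has a margin of 0.9 kcal/mol, the farthest that the span runs from its median; the margin takes up the spread of the shift: how near a continuum model comes to a real solvent is another matter; with 0.9 kcal/mol of margin on 1.5 kcal/mol, eight cases of ten share the sign of the shift, while its size runs from +0.6 kcal/mol to +1.9 kcal/mol. This step's barrier by the rule is 6.5 kcal/mol plus 1.5 kcal/mol, which is 8.0 kcal/mol; in the conductor-like model of acetonitrile the calculation finds 8.1 kcal/mol; the two lie 0.1 kcal/mol apart, inside the margin; the barrier in the gas phase, left as it is, lies 1.6 kcal/mol from the value computed in the conductor-like model of acetonitrile.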